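Which groups sit on or next to the reacting atoms? The reactant, with its labels, is `C[C@H:6]([CH3:3])[S@:8](c1ccc(OC(F)(F)F)cc1)=[O:1]`. Its sulfur atom S8 carries three groups: the oxygen O1, drawn with a double bond, a benzene ring, and the carbon C6. The benzene ring bears a trifluoromethoxy group at the para position to S8. Next to sulfur, C6 bears one hydrogen, an unlabelled methyl group and the methyl carbon C3. C3 bears three hydrogens, and H3 is one of them. The two methyl groups on C6 are alike as drawn; the labels pick out C3 as the one that reacts.

What does the whole step look like as drawn? It is `C[C@H:6]([CH3:3])[S@:8](c1ccc(OC(F)(F)F)cc1)=[O:1]>>C[CH:6]=[CH2:3].FC(F)(F)Oc1ccc([S:8][OH:1])cc1`. The left side holds one molecule, and the right side holds two: `C=CC`, which is propene, and `OSc1ccc(OC(F)(F)F)cc1`, which is a sulfenic acid.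

As drawn, from left to right, this step is a sulfoxide syn elimination.

Which atoms take part? Read as a chain, O1 is bonded to S8, S8 to C6, C6 to C3, and C3 to H3. The two ends of this chain, O1 and H3, are the pair that becomes bonded.

Which bonds change? Two bonds break and one forms, all in the same step. H3-C3 breaks. C6-S8 breaks. H3-O1 forms. C3-C6 rises to a double bond, as the drawing of propene shows. The sulfur-oxygen link is drawn double on the left and single on the right.

What does each product keep? In propene, C6 keeps its hydrogen and its methyl group, and C3 is now a methylene end that has lost H3. In the sulfur product, S8 keeps the benzene ring and O1, and O1 now carries the former H3. The trifluoromethoxy group and the benzene ring are drawn alike on both sides of the step. Every species in the drawing is neutral, with no formal charge on any atom.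

Counted from the minimum at the reactant end of the path, the energies are electronic, at B3LYP-D3(BJ)/def2-SVP in the gas phase; how far a bond has come is measured by the share made of its change in Wiberg bond order from end to end of the path. 22.3 kcal/mol is the barrier, +3.8 kcal/mol the reaction energy. The saddle point has H3-O1 at 1.30 Å (bond order 0.39), H3-C3 at 1.32 Å (bond order 0.49) and C6-S8 at 2.49 Å (bond order 0.34).

On the mean the three forming and breaking bonds have come 52% of their way at the saddle point; the 70 steps of its class computed alike show a median of 50%, eight of ten between 49% and 52%: this step lies at the upper edge of that span, within a point of its end. Of these steps the half with a reaction energy of +1.4 kcal/mol or under has its saddle points at a median of 50%, the other half at 51%: within a point of each other: in this class the two halves do not part; this step is of the half with the higher reaction energies. Three classes computed alike, in the order of their median reaction energies, each with that median and with the median of how far the bonds have come at its saddle points: a 1,3-dipolar cycloaddition of an azomethine ylide to an alkene, 263 steps: -43.1 kcal/mol, 26%; a cycloreversion of a primary ozonide to a carbonyl oxide and a carbonyl compound, 32 steps: -10.1 kcal/mol, 54%; this step's class, 70 steps: +1.4 kcal/mol, 50%. Eight of ten or more of the steps of this step's class keep within 2 points of its median; allow for as much on a next step of the class. Oxidised sulfur needs a larger basis than def2-SVP. With the geometries unchanged, a better level, ωB97M-V/def2-TZVP, gives this step a barrier of 34.9 kcal/mol and a reaction energy of +12.5 kcal/mol. At ωB97M-V/def2-TZVP the median reaction energy for this step's class would be about +10 kcal/mol in place of +1.4 kcal/mol. At ωB97M-V/def2-TZVP the median reaction energy for the 1,3-dipolar cycloaddition of an azomethine ylide to an alkene would be about -52 kcal/mol in place of -43.1 kcal/mol.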